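Two bonds have to form in `CCC(=O)[C:5]#[N+:6][S-:9].CCS(=O)(=O)[C:7]#[N:8]>>CCC(=O)[c:5]1[n:6][s:9][c:7](S(=O)(=O)CC)[n:8]1`: C5-N8 and S9-C7. No bond breaks outright, and C5-N6 and N8-C7 start as triple bonds. C5 carries the ketone group and C7 carries the ethylsulfonyl group. The product is a five-membered ring.

The step drawn here, read from left to right, is a 1,3-dipolar cycloaddition of a nitrile sulfide to a cyano group.

Partner A is `CCC(=O)[C:5]#[N+:6][S-:9]`, which bears C5, N6 and S9, and partner B is `CCS(=O)(=O)[C:7]#[N:8]`, which bears C7 and N8.

Does the path stop at an intermediate on its way to the ring? How far apart are the reacting atoms at the saddle point, and which partner gives up charge? The path has a single stage. The saddle point has a single imaginary frequency of 216i cm-1 and lengths of 2.33 Å for C5-N8 and 2.42 Å for S9-C7 at the transition state. For comparison, the product has C5-N8 measuring 1.38 Å at the product end of the path and S9-C7 measuring 1.74 Å.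

How far have the bonds come by then? The charges are IAO charges and the bond orders are of Wiberg's kind, in the IAO basis, at B3LYP-D3(BJ)/def2-SVP. The two forming bonds show a C5-N8 bond order of 0.19 at the transition state and an S9-C7 bond order of 0.31. On average the two forming bonds stand at 19% of their change in bond order. The two triple bonds show a C5-N6 bond order of 2.24 and an N8-C7 bond order of 2.59. Where does that place the saddle point between the two ends? The transition state is early.

Now the flow of charge. In the calculation, partner A has given up 0.22 e of charge at the transition state, and partner B has taken up 0.22 e of charge at the transition state. On the orbital side, the gap from the HOMO of partner A to the LUMO of partner B at B3LYP-D3(BJ)/def2-SVP, 5.3 eV, is smaller than the gap from the HOMO of partner B to the LUMO of partner A at B3LYP-D3(BJ)/def2-SVP, 6.4 eV.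

What does it cost to bend each partner into shape, and how high is the climb? Energies enter here, and what follows is enthalpy at ωB97M-V/def2-TZVP on geometries from B3LYP-D3(BJ)/def2-SVP in the gas phase, with each barrier counted from the complex of the two partners, wherever nothing else is named. Bending partner A costs an electronic distortion energy of partner A of 12.4 kcal/mol at B3LYP-D3(BJ)/def2-SVP in the gas phase. For partner B the bill is an electronic distortion energy of partner B of 5.3 kcal/mol at B3LYP-D3(BJ)/def2-SVP in the gas phase. Next comes an electronic interaction energy of -21.9 kcal/mol between the two distorted partners at the transition state at B3LYP-D3(BJ)/def2-SVP in the gas phase.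

For the step as a whole, the calculation gives a barrier that comes to 5.5 kcal/mol above the complex of the two partners, in enthalpy at ωB97M-V/def2-TZVP//B3LYP-D3(BJ)/def2-SVP in the gas phase. Where does the step end? The path finishes with a reaction energy of -58.0 kcal/mol between the minima at the two ends of the path, in enthalpy at ωB97M-V/def2-TZVP//B3LYP-D3(BJ)/def2-SVP in the gas phase.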